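`Br[C:7]#[CH:9].C[S:5][OH:8]`

Start with the bonds C9-H8, C7-S5 and O8-H8, all three in this drawing: `Br[C:7]#[CH:9].C[S:5][OH:8]>>C[S@@:5]([C:7](Br)=[CH2:9])=[O:8]`. C9-H8 forms, C7-S5 forms, and O8-H8 breaks. Which atoms are these? C7 is the alkyne carbon that carries the bromine, and C9 is the terminal alkyne carbon. S5 carries the methyl group and O8, and O8 carries H8. On the right you find S5 attached to C7, O8 still on S5, and the former H8 on C9. The step drawn here, read from left to right, is a syn addition of a sulfenic acid to an alkyne over five centres, giving the vinyl sulfoxide.

Now, this path has one saddle point, and you want its barrier. How high is it? From where do you count it? And does the method you pick change the figure? Let us take these in turn. What follows is electronic energy at ωB97M-V/def2-TZVP on geometries from B3LYP-D3(BJ)/def2-SVP in the gas phase, with each barrier counted from the separated molecules, wherever nothing else is named. On that count you meet a barrier of 10.1 kcal/mol at ωB97M-V/def2-TZVP//B3LYP-D3(BJ)/def2-SVP in the gas phase, in electronic energy, above the separated molecules.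

What happens if you start from the complex of the two partners instead? That zero gives a barrier of 14.3 kcal/mol at ωB97M-V/def2-TZVP//B3LYP-D3(BJ)/def2-SVP in the gas phase, in electronic energy, above the complex of the two partners. You are looking at the same saddle point from another starting point. How far apart do the two zeros lie with the method that supplied the geometries? Counted from the complex of the two partners the barrier in electronic energy at B3LYP-D3(BJ)/def2-SVP in the gas phase is 6.4 kcal/mol higher than counted from the separated molecules. Keep basis-set superposition in mind: with a double-zeta basis, partners that sit close use each other's basis functions, so the complex and the saddle point both come out a few kcal/mol too low relative to the separated molecules.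

Now hold the geometries still and swap the method alone. What does each method give? With the saddle point and the minima on both sides kept as optimised at B3LYP-D3(BJ)/def2-SVP, the barrier in electronic energy above the separated molecules in the gas phase comes to 4.1 kcal/mol at B3LYP-D3(BJ)/def2-SVP, 4.6 kcal/mol at B3LYP-D3(BJ)/6-31G(d), 9.7 kcal/mol at M06-2X/6-31G(d) and 10.1 kcal/mol at ωB97M-V/def2-TZVP. Take the method of the geometries as your reference and compare its neighbours one at a time. From B3LYP-D3(BJ)/def2-SVP to B3LYP-D3(BJ)/6-31G(d)//B3LYP-D3(BJ)/def2-SVP the barrier, counted from the separated molecules, moves by 0.5 kcal/mol: the two values count as about the same; both barriers are in electronic energy in the gas phase. Now the second comparison. From B3LYP-D3(BJ)/def2-SVP to M06-2X/6-31G(d)//B3LYP-D3(BJ)/def2-SVP the barrier, counted from the separated molecules, rises by 5.6 kcal/mol; both barriers are in electronic energy in the gas phase.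

Where does the step lead? The path has a reaction energy of -27.0 kcal/mol at B3LYP-D3(BJ)/def2-SVP in the gas phase, in electronic energy, between the minima at the two ends of the path. The step has a reaction energy of -33.9 kcal/mol at ωB97M-V/def2-TZVP//B3LYP-D3(BJ)/def2-SVP in the gas phase, in electronic energy, between the minima at the two ends of the path.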